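`C[N+:8](C)([CH2:1][C:7](C1CC1)=[CH2:2])[O-:5]>>C[N:8](C)[O:5][CH2:2][C:7](C1CC1)=[CH2:1]`

`CCC(=O)[C:7](=[CH2:2])[CH2:1][N+:8](C)(C)[O-:5]>>CCC(=O)[C:7]([CH2:2][O:5][N:8](C)C)=[CH2:1]`

Each of the two reactions drawn here, read from left to right, is a [2,3]-Meisenheimer rearrangement of an allylic amine oxide.

In both reactions the reactant has the same core: N8 holds the formal positive charge and bears two methyl groups, the formally negative oxygen O5 and the allylic carbon C1. C1 is bonded to C7, and C7 is doubly bonded to the terminal methylene carbon C2. In the same step, C2-O5 forms and C1-N8 breaks, while C2-C7 drops to a single bond and C7-C1 rises to a double bond. The nitrogen-oxygen bond is drawn on both sides, so O5 ends on C2 with N8 still attached to it. The one group that is changed sits on C7: the cyclopropyl member has a three-membered carbon ring joined there through one ring carbon, and the propanoyl member has a ketone carbonyl carbon joined there, which carries an ethyl group. C7 neither forms nor breaks a bond as drawn, and it is directly bonded to C1 and to C2, the two carbons that do. Each product is neutral: N8, with its two methyl groups, is bound to O5, O5 is bound to C2, and C1 is now the terminal methylene carbon of the alkene, with the cyclopropyl or propanoyl group still on C7.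

One set of geometries, from the gas phase, serves both media; the zero of both barriers is the reactant at its lowest located minimum; electronic energy and the level B3LYP-D3(BJ)/def2-SVP apply to every barrier here; no lower barrier is named where the two lie within 1.0 kcal/mol.

In the gas phase the barrier is 13.1 kcal/mol for the cyclopropyl member and 10.0 kcal/mol for the propanoyl member: the two lie 3.1 kcal/mol apart, and the propanoyl member has the lower barrier.

For the cyclopropyl member the barrier in a conductor-like polarizable continuum model of acetonitrile is 18.0 kcal/mol, for the propanoyl member it is 14.2 kcal/mol; the gap is 3.8 kcal/mol, and the lower barrier is the propanoyl member's.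

The change from the gas phase to the conductor-like model of acetonitrile moves the cyclopropyl member's barrier by +4.9 kcal/mol and the propanoyl member's by +4.2 kcal/mol; with its sign, as the propanoyl member's barrier less the cyclopropyl member's, the gap reads -3.1 kcal/mol and then -3.8 kcal/mol: a move of 0.7 kcal/mol.

Among 196 counted pairs that 103 reactions of the class form, the sizes of the moves have these medians: 4.2 kcal/mol for a barrier, 0.8 kcal/mol for a gap; for eight of ten gaps the move is 1.4 kcal/mol or less; taken over the 110 pairs whose gap is called in the gas phase: the same order in the conductor-like model of acetonitrile in 99, the other order in none, too close to call in 11; the class's count takes in this pair too.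

As for a further pair of this class, take the gap in the gas phase as the estimate of the gap in the conductor-like model of acetonitrile, usually to within 1.4 kcal/mol; a barrier by itself moves by 4.2 kcal/mol in the median, at least twice as far as a gap (0.8 kcal/mol); the 1.4 kcal/mol comes from the spread of the gaps' moves and says nothing of the error of the continuum model.

With 0.7 kcal/mol, the move of this pair's gap lies within the allowance of 1.4 kcal/mol; the order of the two holds, with the propanoyl member the lower in the gas phase as in the conductor-like model of acetonitrile.

How often such an estimate holds was counted on some computed cases of the class; for further cases it may hold less often.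

With the geometries unchanged, a better level, ωB97M-V/def2-TZVP, gives gas-phase barriers of 23.7 kcal/mol for the cyclopropyl member and 17.3 kcal/mol for the propanoyl member.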